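Groups at the reacting atoms, read straight off the drawing: `C/[N+:4]([CH2-:6])=[CH:7]/[C:10](C)=[O:9].C[C:5]#[CH:3]>>C[N:4]1[CH2:6][C:5](C)=[CH:3][C@H:7]1[C:10](C)=[O:9]`. As drawn, from left to right, this step is a 1,3-dipolar cycloaddition of an azomethine ylide to an alkyne. The ylide `[CH2-:6]/[N+:4](C)=[CH:7]\[C:10](C)=[O:9]` has its formal positive charge on N4, which carries a methyl group, and its formal negative charge on C6, a methylene end. N4 is double-bonded to C7, and C7 holds one hydrogen plus a ketone carbonyl: C10, bonded to O9 and to a methyl group. The alkyne is propyne, `[CH:3]#[C:5]C`: C3 is its terminal carbon with one hydrogen, C5 its internal carbon with a methyl group. Two bonds form, C7-C3 and C6-C5, which joins the ketone-bearing carbon to the alkyne's terminal carbon and the methylene end to the methyl-bearing one. C3-C5, a triple bond in the alkyne, is drawn double in the product `C[C:10](=[O:9])[C@@H:7]1[CH:3]=[C:5](C)[CH2:6][N:4]1C`. The double bond from N4 to C7 is drawn single there, and both formal charges are gone. The product has a five-membered ring of N4, C6, C5, C3 and C7, and C7 is a stereocentre, drawn with one defined configuration. The zero of every barrier is the separated molecules; the level is B3LYP-D3(BJ)/def2-SVP throughout, and the kind of energy is electronic; no structure was relaxed in a solvent model: each such model acts on the gas-phase geometries as they are. This step's barrier stands at 5.4 kcal/mol in the gas phase and at 7.0 kcal/mol in a conductor-like polarizable continuum model of toluene; that makes a shift of +1.6 kcal/mol. Across the 142 steps counted in this class, the same change of medium shifts the barrier by +1.4 kcal/mol in the median, and by +1.0 kcal/mol to +1.7 kcal/mol in eight of ten; this step belongs to those counted and lies within that span. Turning to a further step of this class, the class's rule gives that step's barrier in the conductor-like model of toluene as the one in the gas phase plus 1.4 kcal/mol; the margin that goes with the estimate is 0.4 kcal/mol, the span's greatest distance from the median; the margin tells how well the one medium's barrier can stand in for the other's, nothing on the continuum model's accuracy. Carried out on this step, the rule gives 5.4 kcal/mol plus 1.4 kcal/mol, that is 6.8 kcal/mol, while the conductor-like model of toluene gives 7.0 kcal/mol; the gap, 0.2 kcal/mol, lies inside the margin; had nothing been added, 1.6 kcal/mol would lie between the two.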